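On seeing `[H]/N=[CH:5]/[C:1](=C)/[C:4](O)=[CH:6]\C` beside `[H]/N=[CH:5]/[C@@H:6](C)[C:4](O)=[C:1]=C`, the forecaster thought of a thermal shift of a carbon group across a three-carbon unit. As drawn, the iminomethyl carbon C5 sits on C1, the carbon that also bears the terminal methylene group. C1 is joined to C4, which carries the hydroxy group, and C4 is doubly bonded to C6, which carries the methyl group. In the product C5 is bonded to C6. The bond C1-C5 breaks and the bond C5-C6 forms. C4-C6 drops to a single bond, and C4-C1 rises to a double bond, so that C1 ends up between two double bonds. The reacting atoms C1, C4, C6 and C5 form a ring of four atoms at the transition state.

The forecaster reasoned that such a shift would have no easy concerted route, since the migrating carbon could not comfortably bind at both ends at once. It pictured a weakly bound pair at the saddle point, in which an allylic fragment over C1, C4 and C6 would face the iminomethyl fragment across two stretched partial bonds. The forecaster thought that the imine would spread whatever radical or charge character C5 might carry. It reasoned that the hydroxy group on the middle carbon of the allylic unit would help only weakly, so that neither substituent would be expected to ease the climb by much. The forecaster judged that the cumulated product would lie above the conjugated reactant, and it inferred that the forming bond should be the shorter of the two partial bonds. The forecaster concluded that the geometry should count as central, since both partial bonds would be of comparable length.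

The geometry of the optimised saddle point comes before any energy. The new bond appears there with C5-C6 measuring 1.92 Å at the transition state, on its way to C5-C6 measuring 1.51 Å at the product end of the path. The blind forecast of 2.15 Å for C5-C6 at the transition state came out 0.23 Å too long. The bond that is given up starts as C1-C5 measuring 1.48 Å at the reactant end of the path, and the saddle point has C1-C5 measuring 1.91 Å at the transition state. For this second distance, the forecast of 2.25 Å for C1-C5 came out 0.34 Å too long. Motion along the reaction coordinate is carried by a single imaginary frequency of 836i cm-1, and of the stretching of the two forming and breaking bonds in the imaginary mode, C5-C6 makes up 51%.

How far the electrons have moved is the next question; here bond orders are Wiberg bond orders in the IAO basis and charges are IAO charges, at B3LYP-D3(BJ)/def2-SVP. The four-membered array of reacting atoms shows a bond order of 0.48 for C5-C6 at the transition state and a bond order of 0.47 for C1-C5. The two bonds of the allylic frame carry a bond order of 1.16 for C4-C1 and a bond order of 1.16 for C4-C6. In terms of progress, the two forming and breaking bonds have made 53% of their change in bond order on average, with a synchronicity of 0.92 at the transition state. The whole event is a single one: the path runs in one stage, and along the path C1-C5 and C5-C6 change together. On the position of the saddle point along the path, the blind forecast that the transition state would be central holds: this is a central transition state.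

The energies remain. Throughout, the level is ωB97M-V/def2-TZVP//B3LYP-D3(BJ)/def2-SVP in the gas phase and the energies are given in electronic energy, unless something else is named; a barrier is counted from the minimum at the reactant end of the path. The two minima are separated by a reaction energy of 17.8 kcal/mol in electronic energy between the minima at the two ends of the path at ωB97M-V/def2-TZVP//B3LYP-D3(BJ)/def2-SVP in the gas phase. The calculation finds a barrier of 90.6 kcal/mol in electronic energy above the minimum at the reactant end of the path at ωB97M-V/def2-TZVP//B3LYP-D3(BJ)/def2-SVP in the gas phase. As to the height of the climb, the blind forecast of 47.0 kcal/mol for the barrier in electronic energy above the minimum at the reactant end of the path at ωB97M-V/def2-TZVP//B3LYP-D3(BJ)/def2-SVP in the gas phase came out 43.6 kcal/mol too low.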